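I start with what is drawn. The starting structure is `c1coc([C:6]([CH2:8][O:7][CH:5]=[CH2:3])=[CH2:9])n1`. C6 carries the oxazole ring, joined through the ring carbon that sits between its oxygen and its nitrogen. C6 also holds a methylene end, C9, by a double bond, and a methylene, C8, by a single bond. C8 goes to O7, O7 goes to C5, and C5 holds the second methylene end, C3, by a double bond. So C3 and C9 are both bare ends, and the only group on the reacting atoms is that ring on C6.

Now I mark the bonds. C3-C9 forms and O7-C8 breaks. C5-O7 rises to a double bond. C8-C6 rises to a double bond. C3-C5 drops to a single bond. C6-C9 drops to a single bond. I write the change out whole: `c1coc([C:6]([CH2:8][O:7][CH:5]=[CH2:3])=[CH2:9])n1>>c1coc([C:6](=[CH2:8])[CH2:9][CH2:3][CH:5]=[O:7])n1`. The product is `[CH2:8]=[C:6]([CH2:9][CH2:3][CH:5]=[O:7])c1ncco1`, an aldehyde at C5 with the oxazole ring still on C6.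

Where is the fork? It lies elsewhere than in the bonds. Both paths make and break the same ones. C3, C5, O7, C8, C6 and C9 form a ring of six atoms at the transition state. That ring has two shapes: chair on one path, boat on the other.

Before any number I take up a blind forecast. The forecaster reasoned that a boat would eclipse the forming and breaking bonds. It reasoned that a ring on C6 in a chair would stay clear of both termini. It judged that the flat ring would do little to help a boat. It also reasoned that the unsubstituted vinyl end would keep the gap from being very large. The forecaster expected that the chair path would have the lower barrier, and it guessed a definite size for the gap.

Energies are given in electronic energy at ωB97M-V/def2-TZVP//B3LYP-D3(BJ)/def2-SVP in the gas phase, unless something else is named, and a barrier is counted from the reactant at its lowest located minimum. First the ranking: the blind forecast that the chair path would have the lower barrier holds: the barrier in electronic energy above the reactant at its lowest located minimum at ωB97M-V/def2-TZVP//B3LYP-D3(BJ)/def2-SVP in the gas phase on the chair path, 31.2 kcal/mol, is lower than that on the boat path, 36.5 kcal/mol. As for the size of the gap, the blind forecast of 4.0 kcal/mol for the gap by which the chair path would lie below the other, both barriers taken in electronic energy above the reactant at its lowest located minimum at ωB97M-V/def2-TZVP//B3LYP-D3(BJ)/def2-SVP in the gas phase, came out 1.3 kcal/mol too small, which counts as a hit.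

I state that gap for the two paths themselves: the barrier in electronic energy above the reactant at its lowest located minimum at ωB97M-V/def2-TZVP//B3LYP-D3(BJ)/def2-SVP in the gas phase of the chair path lies 5.3 kcal/mol below that of the boat path. The chair path is favoured over the boat path, of the paths computed. One more pair of barriers belongs here: the barrier in electronic energy above the reactant at its lowest located minimum at B3LYP-D3(BJ)/def2-SVP in the gas phase on the boat path, 32.0 kcal/mol, is higher than that on the chair path, 27.7 kcal/mol. Both paths end in the same aldehyde, and the reaction energy in electronic energy between the separate, relaxed molecules of the two sides at ωB97M-V/def2-TZVP//B3LYP-D3(BJ)/def2-SVP in the gas phase on the boat path, -18.3 kcal/mol, and that on the chair path, -18.3 kcal/mol, are about the same.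

Now I walk each path to its saddle point. By bond order is meant the Wiberg bond order in the IAO basis, at B3LYP-D3(BJ)/def2-SVP. I take the chair first. Its saddle point shows lengths of 2.23 Å for C3-C9 and 1.82 Å for O7-C8 at the chair transition state. At this structure on average the two forming and breaking bonds stand at 41% of their change in bond order. The calculation assigns it a synchronicity of 0.89 at the chair transition state.

I turn to the boat. Its saddle point shows lengths of 2.31 Å for C3-C9 and 1.87 Å for O7-C8 at the boat transition state. At this structure on average the two forming and breaking bonds stand at 42% of their change in bond order. The optimised geometry comes with a synchronicity of 0.81 at the boat transition state.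

Where do the two saddle points stand on the way from reactant to product? The transition state is central in both paths. How far have the bonds come, side by side? The mean share of their change in bond order that the two forming and breaking bonds have made at the boat transition state, 42%, and that at the chair transition state, 41%, are about the same. What of the synchronicity? The synchronicity at the boat transition state, 0.81, is smaller than that at the chair transition state, 0.89.

I set the two distances side by side. Next the breaking bond: O7-C8 at the boat transition state, 1.87 Å, is longer than that bond at the chair transition state, 1.82 Å. Then the forming bond: C3-C9 at the chair transition state, 2.23 Å, is shorter than that bond at the boat transition state, 2.31 Å.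

Does the C3-C9 distance at the transition state go along with the barrier here?

In this pair the lower barrier in electronic energy above the reactant at its lowest located minimum at ωB97M-V/def2-TZVP//B3LYP-D3(BJ)/def2-SVP in the gas phase goes with the shorter C3-C9 distance at the transition state.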